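Which bonds have to be made and broken in `O=[C:2]([NH2:4])[CH:5]1CC1>>C1C[CH2:5]1.O=[C:2]=[NH:4]`? The bond C5-H4 forms, and the bonds N4-H4 and C2-C5 break. The bond N4-C2 rises to a double bond. A class means here the same pattern of bonds that form, break or change their order, between the same elements; its members are steps of two public data sets, computed anew.

What is the starting molecule? It is cyclopropanecarboxamide, a primary amide. Its carbonyl carbon C2 carries a double bond to an unlabelled oxygen, a single bond to the amide nitrogen N4 and a single bond to the ring carbon C5. N4 bears two hydrogens: H4, the one that is transferred, and a second one with no label. No atom carries a formal charge as drawn.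

What sits at C5? This carbon is one corner of a three-membered ring of carbons. Besides C2 it bears one hydrogen and two ring neighbours, both methylene carbons, which are joined to each other. These two methylene groups and the oxygen take part in none of the bonds that change.

How are the reacting atoms linked in the step? One molecule goes in and two come out, with the skeleton split between C2 and C5. H4 passes from N4 to C5. At the saddle point, C2, N4, H4 and C5 form a ring of four atoms.

What is new in the products? One product is cyclopropane, its three-membered ring intact, and C5 now bears two hydrogens. The other is isocyanic acid, in which C2 bears two double bonds, one to oxygen and one to N4, and N4 keeps one hydrogen.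

Electronic energies in the gas phase, barriers from the minimum at the reactant end of the path; both levels on geometries from B3LYP-D3(BJ)/def2-SVP. From M06-2X/def2-TZVP to ωB97M-V/def2-TZVP this step's barrier goes from 79.1 kcal/mol to 78.8 kcal/mol: by -0.3 kcal/mol. Over 175 steps of the class, computed alike, that change has a median of -0.5 kcal/mol; its middle eight tenths run from -2.0 kcal/mol to +0.7 kcal/mol: this step lies inside that span. Between M06-2X/def2-TZVP and ωB97M-V/def2-TZVP the class's median move is small, -0.5 kcal/mol: on a next step of this class computed alike it is the allowance that counts: 1.5 kcal/mol around the barrier at M06-2X/def2-TZVP with the median added, as in eight of ten or more of these steps. This step's own sum, 78.6 kcal/mol, misses its barrier at ωB97M-V/def2-TZVP by 0.2 kcal/mol: within the allowance; with nothing added the two barriers lie 0.3 kcal/mol apart; this step is itself among the 175 steps counted.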